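What happens to the bonds when this ring gives up carbon dioxide, and what margin do I keep for a further step of the same class?

Good question, and the place to begin is the groups in the drawing: `COC(=O)C[n:5]1[n:9][c:8](C)[o:2][c:7]1=O>>COC(=O)C[N-:5][N+:9]#[C:8]C.O=[C:7]=[O:2]`. N5 carries a methylene group, and that methylene leads to a methyl ester. C8 carries a methyl group. C7 carries a carbonyl oxygen and stands between N5 and O2.

As drawn, from left to right, this step is a loss of carbon dioxide from a 1,3,4-oxadiazol-2(3H)-one to a nitrile imine.

On the left stands one molecule, `COC(=O)C[n:5]1[n:9][c:8](C)[o:2][c:7]1=O`, a five-membered ring of two adjacent nitrogens, two carbons and one oxygen. Going round it, N5 is bonded to N9, N9 is double bonded to C8, and C8 is bonded to O2. On the right stand two molecules. One is `C[C:8]#[N+:9][N-:5]CC(=O)OC`, an open chain running from the methyl group through C8, N9 and N5 to the methylene. N9 bears a formal positive charge and N5 a formal negative charge. The other is `O=[C:7]=[O:2]`, built from C7, O2 and the carbonyl oxygen. Two ring bonds break, C8-O2 and N5-C7. No new bond joins two atoms that were apart on the left. C7-O2 rises to a double bond, and C8-N9 rises to a triple bond.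

Each reaction energy is taken between the separate, relaxed molecules of the two sides; all energies are electronic energies in the gas phase; one set of geometries, optimised at B3LYP-D3(BJ)/def2-SVP, serves both levels. This step's reaction energy is 49.9 kcal/mol at M06-2X/def2-TZVP and 52.2 kcal/mol at ωB97M-V/def2-TZVP: the reaction energy shifts by +2.3 kcal/mol. For this class (111 counted steps), the shift has a median of +2.5 kcal/mol, eight of ten from +1.6 kcal/mol to +3.8 kcal/mol; this step is among those counted and lies inside that span. As to a further step of the class, the class's rule gives that step's reaction energy at ωB97M-V/def2-TZVP as the one at M06-2X/def2-TZVP plus 2.5 kcal/mol, usually to within 1.3 kcal/mol (how far that span reaches from its median); what the margin covers is the shift's spread among the counted steps, not the error of either level. On this step: 49.9 kcal/mol plus 2.5 kcal/mol gives 52.4 kcal/mol; the value computed at ωB97M-V/def2-TZVP is 52.2 kcal/mol, a gap of 0.2 kcal/mol, inside the margin.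

How often such an estimate holds was counted on some computed cases of the class; for further cases it may hold less often.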